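`C[C:8](=O)[C@:5]1(C)[CH:1]=[CH:9][C:4](CC#N)=[CH:7]1`

Start with the ring carbon C5 of the reactant: it is a quaternary stereocentre that carries a methyl group and an acetyl group, the acetyl group bound through its carbonyl carbon C8. C5 has no hydrogen. Its ring neighbours are C1 and C7, both alkene carbons with one hydrogen each. Next to C7 stands C4, which carries a cyanomethyl group, and between C4 and C1 stands C9, with one hydrogen. The step, as drawn, is `C[C:8](=O)[C@:5]1(C)[CH:1]=[CH:9][C:4](CC#N)=[CH:7]1>>C[C:8](=O)[C@@H:7]1[C:5](C)=[CH:1][CH:9]=[C:4]1CC#N`. As drawn, from left to right, this step is a [1,5]-sigmatropic shift of an acyl group around a cyclopentadiene ring.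

The reactant has five carbons in its ring, C5, C1, C9, C4 and C7, and its two double bonds are C1-C9 and C4-C7. The acetyl group changes its ring carbon, from C5 to the neighbouring C7. C8-C5 breaks and C8-C7 forms, and these are the one bond lost and the one bond gained in the step. The double bonds of the ring shift with it: C5-C1 rises to a double bond and C4-C9 rises to a double bond, while C7-C4 drops to a single bond and C9-C1 drops to a single bond. No hydrogen changes its carbon. The carbonyl oxygen, the methyl group of the acetyl unit and the cyano group stand outside the bonds that change.

The product keeps the five-carbon ring. New in it are the double bonds C5-C1 and C4-C9, and a new stereocentre at C7, which now bears the acetyl group and its hydrogen. C5 is now an alkene carbon whose one substituent is the methyl group.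

B3LYP-D3(BJ)/def2-SVP for energies, geometries and harmonic frequencies alike, an ideal gas at 298.15 K and 1 atm; in this class one molecule passes through the saddle point, and barriers count from the reactant at its lowest located minimum. From electronic to Gibbs free energy a barrier adds three changes: zero-point energy, thermal enthalpy, and entropy times minus the temperature. This reaction's barrier: 18.2 kcal/mol in electronic energy, 18.3 kcal/mol in free energy; the correction is +0.1 kcal/mol. The entropy term alone comes to +1.1 kcal/mol: a single molecule keeps its translation and nearly all its rotation on the way to the saddle point. In the 145 reactions counted for this class the median correction is -0.6 kcal/mol, four in five from -1.4 kcal/mol to +0.1 kcal/mol; here it lies at the upper end of that range. For a further reaction of the class: its electronic barrier less 0.6 kcal/mol, margin 0.8 kcal/mol: enough in at least four of five counted reactions. Here: 17.6 kcal/mol with the median correction, 18.3 kcal/mol by the calculation: 0.7 kcal/mol apart, inside the margin.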